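Exam question: follow the reaction `C/[N+:2]([O-:4])=[CH:1]/c1cccs1.OC[C:9]#[CH:3]>>C[N:2]1[O:4][C:9](CO)=[CH:3][C@H:1]1c1cccs1` from its reactant end to its product end, and state where the transition state lies and how high it stands.

Two bonds have to be made: C1-C3 and O4-C9. C1-N2 drops to a single bond. C3-C9 is drawn as a triple bond on the left side and as a double bond on the right side.

In `C/[N+:2]([O-:4])=[CH:1]/c1cccs1` the atoms run C1, N2, O4. C1 carries the thiophene ring and one hydrogen, N2 carries the methyl group and a formal positive charge, and O4 carries a formal negative charge. In `OC[C:9]#[CH:3]` C3 is the terminal alkyne carbon with its hydrogen, and C9 is the inner alkyne carbon, which carries the hydroxymethyl group. So C1 is joined to the terminal carbon, and O4 is joined to the carbon with the hydroxymethyl group.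

The molecule on the right, `C[N:2]1[O:4][C:9](CO)=[CH:3][C@H:1]1c1cccs1`, holds a new five-membered ring. Both formal charges are gone from the drawing there, and N2 is a neutral ring nitrogen that still bears its methyl group. C3 keeps its hydrogen and C9 keeps the hydroxymethyl group, and the double bond of the ring lies between these two atoms. C1 is drawn there as a stereocentre.

The step drawn here, read from left to right, is a 1,3-dipolar cycloaddition of a nitrone to an alkyne. Along the path the bonds change in one stage.

Ahead of any number, note that energies are given in electronic energy at B3LYP-D3(BJ)/def2-SVP in the gas phase and a barrier is counted from the complex of the two partners, unless something else is named. For the changing bonds, the bond orders are of Wiberg's kind, in the IAO basis.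

Where on the path does the transition state lie? 39% of the stretch of the path in which the bonds change lies before the transition state.

How high does it stand? The calculation finds a 23.6 kcal/mol barrier at B3LYP-D3(BJ)/def2-SVP in the gas phase, in electronic energy, above the complex of the two partners. Beside it stands a 24.1 kcal/mol barrier at ωB97M-V/def2-TZVP//B3LYP-D3(BJ)/def2-SVP in the gas phase, in electronic energy, above the complex of the two partners.

How far have the two forming bonds changed at that saddle point? At the transition state the two forming bonds stand, on average, at 35% of their change in bond order; under 40% counts as early and over 60% as late, so it is early; the per cent of the stretch measures something else, the place on the way.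

Looking next at C1-C3 and O4-C9, the point at 48% of the stretch of the path in which the bonds change has an electronic energy at B3LYP-D3(BJ)/def2-SVP in the gas phase of 21.8 kcal/mol above the complex of the two partners, with 1.94 Å for C1-C3 (bond order 0.56), 2.07 Å for O4-C9 (0.42).

Then, for the same atoms C1, C3, O4 and C9, the point at 99% of that stretch has an energy of -17.9 kcal/mol, with 1.54 Å for C1-C3 (bond order 0.96), 1.42 Å for O4-C9 (0.97).

The path goes on beyond the point at 99% of that stretch: the energy there is still 7.9 kcal/mol above the minimum at the product end of the path. The step has a reaction energy of -25.8 kcal/mol at B3LYP-D3(BJ)/def2-SVP in the gas phase, in electronic energy, between the minima at the two ends of the path.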